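`Cl[C:3]1=[C:8](c2ccccn2)[CH2:1][C:2](=[O:7])[CH2:9]1`

A chlorine sits on C3 and a pyridine ring, joined through the carbon next to its nitrogen, sits on C8, and these two carbons share the ring double bond of the ketone in `Cl[C:3]1=[C:8](c2ccccn2)[CH2:1][C:2](=[O:7])[CH2:9]1>>[O+:7]#[C-:2].Cl[C:3](=[CH2:9])[C:8](c1ccccn1)=[CH2:1]`. The step drawn here, read from left to right, is a cheletropic loss of carbon monoxide from a cyclic ketone to a diene.

The starting ketone `[O:7]=[C:2]1[CH2:9][C:3](Cl)=[C:8](c2ccccn2)[CH2:1]1` has a carbon ring of five atoms: C1, C2, C3, C8 and C9. C2 is the carbonyl carbon and carries O7. Its two ring neighbours, C1 and C9, are methylene carbons, each with two hydrogens and no other substituent. C1 is bonded to C8, the carbon with the pyridine ring, and C9 is bonded to C3, the carbon with the chlorine. One methylene carbon therefore separates the carbonyl carbon from each carbon of the ring double bond. The pyridine nitrogen stands two bonds from C8 and is bonded to no atom of the five-membered ring.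

Two bonds break, C9-C2 and C1-C2, and these are the two bonds that hold C2 in the ring. C2 departs with O7 as `[C-:2]#[O+:7]`, in which C2-O7 rises to a triple bond, drawn with a positive charge on O7 and a negative charge on C2. The other four ring carbons make up the open diene `[CH2:9]=[C:3](Cl)[C:8](=[CH2:1])c1ccccn1`: C9-C3 rises to a double bond, C8-C1 rises to a double bond, and C3-C8 drops to a single bond. C9 and C1 are now methylene ends, C3 still bears the chlorine, and C8 still bears the pyridine ring.

Barriers from the reactant at its lowest located minimum, in electronic energy, in the gas phase, on geometries optimised at B3LYP-D3(BJ)/def2-SVP. 55.9 kcal/mol at M06-2X/def2-TZVP, 57.9 kcal/mol at ωB97M-V/def2-TZVP: this step's barrier moves by +2.0 kcal/mol between the two. Over 378 steps of the class, computed alike, that change has a median of +2.4 kcal/mol; its middle eight tenths run from +2.0 kcal/mol to +2.7 kcal/mol: this step lies at the lower edge of that span. What to allow for on a next step of this class computed alike: 0.4 kcal/mol around the barrier at M06-2X/def2-TZVP with the class's median added, as in eight of ten or more of these steps. Tried on this step: 58.3 kcal/mol expected, 57.9 kcal/mol found at ωB97M-V/def2-TZVP: off by 0.4 kcal/mol, inside the allowance.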